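`C[C@H:2]1[CH:1]=[C:4](C(=O)C(F)(F)F)[O:6]1>>C/[CH:2]=[CH:1]/[C:4](C(=O)C(F)(F)F)=[O:6]` is the trifluoroacetyl member, `CN(C)C(=O)[C:4]1=[CH:1][C@@H:2](C)[O:6]1>>CN(C)C(=O)[C:4](/[CH:1]=[CH:2]/C)=[O:6]` the dimethylcarbamoyl member. Taken from left to right as drawn, the one reaction is a four-electron ring opening of a 2H-oxete and so is the other.

The single change between the two: the group on C4, a trifluoroacetyl group in the trifluoroacetyl member and a dimethylcarbamoyl group in the dimethylcarbamoyl member. The trifluoroacetyl group is a carbonyl carrying a trifluoromethyl group; the dimethylcarbamoyl group is a carbonyl carrying a nitrogen with two methyl groups. On the left-hand side of each reaction stands a four-membered ring with one oxygen in it. Its atoms in order are O6, C2, C1 and C4, and C4 and C1 share the ring's double bond. On the right-hand side stands an open chain. The O6-C2 bond breaks in both members. C1-C2 rises to a double bond, drawn trans. O6-C4 rises to a double bond, which makes C4 a ketone carbon. C4-C1 drops to a single bond. The changed group sits directly on C4 on both sides: on the left on a ring carbon of the double bond, bonded to the ring oxygen O6, on the right on the new carbonyl carbon, with its own carbonyl right beside the new one.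

What is compared throughout is the reaction energy at B3LYP-D3(BJ)/def2-SVP in the gas phase; the structures of reactants and products were optimised once, at B3LYP-D3(BJ)/def2-SVP, and their harmonic frequencies come from that level too; two reaction energies within 1.0 kcal/mol of each other are too close to call; otherwise the more negative one is named as the lower; for both members the reaction energy is taken between the reactant and the product, each at its lowest located minimum, right-hand side less left-hand side; the conditions behind a free energy are an ideal gas at 1 atm for each molecule, and 298.15 K.

The trifluoroacetyl member's reaction energy in electronic energy amounts to -25.2 kcal/mol, the dimethylcarbamoyl member's to -27.5 kcal/mol, so that the dimethylcarbamoyl member lies 2.3 kcal/mol lower.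

The reaction energies in free energy are -25.6 kcal/mol (the trifluoroacetyl member) and -28.7 kcal/mol (the dimethylcarbamoyl member), so that the dimethylcarbamoyl member lies 3.1 kcal/mol lower.

Subtracting the trifluoroacetyl member's reaction energy from the dimethylcarbamoyl member's gives the energy of a formal exchange: the dimethylcarbamoyl member's reaction forwards, the trifluoroacetyl member's backwards.

The step from electronic energy to free energy changes the reaction energy of the trifluoroacetyl member by -0.4 kcal/mol and that of the dimethylcarbamoyl member by -1.2 kcal/mol; that takes the difference from -2.3 kcal/mol to -3.1 kcal/mol: a change of 0.8 kcal/mol.

The count for this class covers 368 pairs built from 264 reactions: the median sizes are 1.4 kcal/mol for the shift of a reaction energy and 0.4 kcal/mol for the change of a difference; in eight pairs out of ten the change stays at 0.7 kcal/mol or less; 303 pairs can be ranked in electronic energy, and in free energy the ranking is unchanged in 290, reversed in none and lost, as too close, in 13; this pair is part of that count.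

On a further pair from this class, take the difference as it stands in electronic energy and use that value in free energy: eight pairs out of ten stay within 0.7 kcal/mol; the ranking is kept in 290 of 303 ranked pairs; the 0.4 kcal/mol of a difference compares with 1.4 kcal/mol for a reaction energy on its own: at least double; agreement between the two settings is counted; the accuracy of the harmonic treatment is a separate matter.

This pair: a change of 0.8 kcal/mol in the difference, outside the 0.7 kcal/mol that covers eight pairs in ten; the dimethylcarbamoyl member stays the lower member, in electronic energy and in free energy.

How often such an estimate holds was counted on some computed cases of the class; for further cases it may hold less often.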